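`Cl[c:8]1o[cH:4][cH:9][cH:7]1.CO/[CH:5]=[CH:1]/C#N`

Six atoms make up the ring in which the bonds change at the saddle point: C8, C7, C9 and C4 of the chlorofuran `Clc1ccco1`, and C1 and C5 of the alkene `CO/C=C/C#N`. The labelled reaction is `Cl[c:8]1o[cH:4][cH:9][cH:7]1.CO/[CH:5]=[CH:1]/C#N>>CO[C@H:5]1[C@@H:4]2O[C@@:8](Cl)([CH:7]=[CH:9]2)[C@@H:1]1C#N`. Read from the drawn structures, C8-C1 forms and C4-C5 forms. C8-C7 drops to a single bond, C9-C4 drops to a single bond, and C1-C5 drops to a single bond, while C7-C9 rises to a double bond. C8 carries the chlorine, C1 the cyano group and C5 the methoxy group; the ring oxygen of the furan becomes the bridge between C8 and C4 in the bicyclic product `CO[C@@H]1[C@@H](C#N)[C@]2(Cl)C=C[C@H]1O2`. The transition state located for this case is the exo one.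

What this case can show is narrow. The saddle point and the minima on both sides were each optimised once, and every further level is a single point on those structures. How high is the barrier at the level of the geometries? What does each of the other two levels give for it, and by how much does each differ from the first? What does each give for the reaction energy?

On conventions, the level is B3LYP-D3(BJ)/def2-SVP in the gas phase and the energies are given in electronic energy, unless something else is named; a barrier is counted from the separated molecules. For the step as optimised, the calculation gives a barrier in electronic energy above the separated molecules at B3LYP-D3(BJ)/def2-SVP in the gas phase that comes to 24.5 kcal/mol. Beside it stands a reaction energy of -3.2 kcal/mol in electronic energy between the separate, relaxed molecules of the two sides at B3LYP-D3(BJ)/def2-SVP in the gas phase.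

The second level keeps the basis set's name and changes the functional's. The single points there yield a barrier in electronic energy above the separated molecules at PBE0-D3(BJ)/def2-SVP//B3LYP-D3(BJ)/def2-SVP in the gas phase that comes to 21.1 kcal/mol. As for the difference, set against B3LYP-D3(BJ)/def2-SVP, PBE0-D3(BJ)/def2-SVP//B3LYP-D3(BJ)/def2-SVP lowers the barrier, counted from the separated molecules, by 3.4 kcal/mol, both in electronic energy in the gas phase. The two sides of the equation are separated by a reaction energy of -11.2 kcal/mol in electronic energy between the separate, relaxed molecules of the two sides at PBE0-D3(BJ)/def2-SVP//B3LYP-D3(BJ)/def2-SVP in the gas phase.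

The third level differs from the first in both parts of its name. Its single points come out with a barrier in electronic energy above the separated molecules at ωB97M-V/def2-TZVP//B3LYP-D3(BJ)/def2-SVP in the gas phase that comes to 28.2 kcal/mol. The corresponding balance between reactants and product is a reaction energy of -9.4 kcal/mol in electronic energy between the separate, relaxed molecules of the two sides at ωB97M-V/def2-TZVP//B3LYP-D3(BJ)/def2-SVP in the gas phase. For the barrier, set against B3LYP-D3(BJ)/def2-SVP, ωB97M-V/def2-TZVP//B3LYP-D3(BJ)/def2-SVP raises the barrier, counted from the separated molecules, by 3.6 kcal/mol, both in electronic energy in the gas phase.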